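The bonds to be made and broken in `Brc1ccc([CH2:4][OH:8])cc1.C1CC[C:1](=[O:6])C1>>Brc1ccc([CH:4]=[O:8])cc1.C1CC[CH:1]([OH:6])C1` are four. H4-C1 and H8-O6 form, while H4-C4 and O8-H8 break. Beside them, C4-O8 rises to a double bond and C1-O6 drops to a single bond.

Which molecules carry these atoms? One is `[OH:8][CH2:4]c1ccc(Br)cc1`, a benzyl alcohol with bromine para to the carbon C4. C4 bears H4 and a second hydrogen, and the hydroxyl oxygen O8 bears H8. The other is `[O:6]=[C:1]1CCCC1`, cyclopentanone. Cyclopentanone is a five-membered ring of carbons. C1 is its carbonyl carbon, double-bonded to O6.

Where does each hydrogen go? H4 leaves C4 and ends on C1. H8 leaves O8 and ends on O6. Each hydrogen crosses from the alcohol to the ketone, one to a carbon and one to an oxygen.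

What comes out? The products are `[O:8]=[CH:4]c1ccc(Br)cc1` and `[OH:6][CH:1]1CCCC1`. C4 remains attached to the benzene ring and now carries one hydrogen and O8 as an aldehyde group. C1 remains in its ring and now bears H4, and O6 is a hydroxyl oxygen bearing the former H8. One alcohol and one carbonyl compound stand on each side of the arrow, with the roles exchanged.

What happens to the oxidation levels? C4 starts with a single bond to oxygen and two bonds to hydrogen, and it ends with a double bond to O8 and one hydrogen. C1 starts double-bonded to O6 and ends singly bonded to O6, with a new bond to H4. C4 is oxidised and C1 is reduced in the same step.

How high is the barrier to this exchange of hydrogens?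

Each number in a solvent rests on single points at the gas-phase geometries, in electronic energy at B3LYP-D3(BJ)/def2-SVP, and is set against the gas phase; the barrier is counted from the complex of the two partners; up to 0.5 kcal/mol counts as about the same. The calculation finds a barrier of 34.0 kcal/mol in the gas phase. Acetonitrile lowers the barrier by 0.3 kcal/mol in the conductor-like model and lowers it by 0.7 kcal/mol in SMD: the first counts as about the same as in the gas phase. Toluene lowers the barrier by 0.1 kcal/mol in the conductor-like model and lowers it by 0.5 kcal/mol in SMD: both count as about the same as in the gas phase. Acetonitrile and toluene leave the barrier about where the other does, 0.2 kcal/mol apart, both in the conductor-like model.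

The charges are IAO charges. The named atoms as drawn are C1, O6, C4, O8, H8 and H4, and the bonds that change at them are H4-C1 and H8-O6, which form, H4-C4 and O8-H8, which break, and C4-O8 and C1-O6, whose orders change. Signs aside, the named atoms bear about as much charge at the transition state as at the reactant end of the path. Take 100 steps computed alike whose named atoms bear about as much charge, signs aside, at the transition state: acetonitrile in the conductor-like model lowers the barrier in 46 of them, leaves it about the same in 36 and raises it in 18; this step is among the 36 with about the same barrier; in SMD acetonitrile lowers this step's barrier.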